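`[CH2:4]=[S+:2][O-:7].c1ccc([C:5]#[CH:8])nc1`

The ring of atoms in which the bonds change runs C4, S2, O7, C5, C8 and back to C4, five atoms at the saddle point, and the reaction that builds it is `[CH2:4]=[S+:2][O-:7].c1ccc([C:5]#[CH:8])nc1>>c1ccc([C:5]2=[CH:8][CH2:4][S:2][O:7]2)nc1`.

Left side, step by step. `[CH2:4]=[S+:2][O-:7]` is a chain of three heavy atoms. C4 is a methylene carbon, double-bonded to S2. S2 carries a formal plus charge and is single-bonded to O7, which carries a formal minus charge. So the chain has two ends, C4 and O7, with S2 in the middle.

The other molecule, `[CH:8]#[C:5]c1ccccn1`, is a terminal alkyne on a pyridine ring. C8 is the end carbon and keeps its hydrogen. C5 is the inner carbon, attached to the ring position next to the ring nitrogen.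

Now the two ends of the chain. The drawn product pairs them: C4 with C8, O7 with C5. Two bonds form in the same step: C4-C8 and O7-C5. Each alkyne carbon takes one new bond. C4-S2 drops to a single bond. C8-C5 is drawn triple on the left and double on the right. The formal charges on S2 and O7 are gone in `[CH:8]1=[C:5](c2ccccn2)[O:7][S:2][CH2:4]1`, where the sulfur is neutral and bonded to C4 and O7.

Worth reading around the product once, atom by atom. C5 carries the pyridine ring and O7, and is double-bonded to C8. C8 carries one hydrogen and is bonded to C4. C4 keeps both its hydrogens and sits between C8 and S2. S2 is bonded to O7, and O7 closes back to C5. That makes a five-membered ring as drawn, with one carbon-carbon double bond, and the pyridine ring stays untouched as a substituent on C5.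

Energies are electronic, at B3LYP-D3(BJ)/def2-SVP; the barrier is counted from the complex of the two partners; each number in a solvent rests on single points at the gas-phase geometries and is set against the gas phase; 0.5 kcal/mol or less counts as about the same.

For this step the calculation gives a barrier of 16.2 kcal/mol in the gas phase.

In acetonitrile the conductor-like model raises the barrier by 0.1 kcal/mol and SMD lowers it by 1.2 kcal/mol: the first counts as about the same as in the gas phase.

In toluene the conductor-like model raises the barrier by 0.1 kcal/mol and SMD lowers it by 1.1 kcal/mol: the first counts as about the same as in the gas phase.

Acetonitrile and toluene leave the barrier about where the other does, 0.0 kcal/mol apart, both in the conductor-like model.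

Charges are IAO charges.

The labelled atoms are C4, the methylene carbon; S2, the sulfur; O7, the oxygen; and C5 and C8, the two alkyne carbons, and at them C4-C8 and O7-C5 form, C4-S2 drops to a single bond, and C8-C5 is drawn triple on the left and double on the right.

The labelled atoms bear 0.31 e less charge, whatever its sign, at the transition state than at the reactant end of the path.

Of every 100 steps computed alike whose labelled atoms bear over 0.10 e less charge, signs aside, at the transition state, acetonitrile in the conductor-like model lowers the barrier in 30, leaves it about the same in 35 and raises it in 35: this step is one of the 35 with about the same barrier; in SMD acetonitrile lowers this step's barrier. On the same geometries the more reliable ωB97M-V/def2-TZVP gives this step a gas-phase barrier of 23.7 kcal/mol.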